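The reactant `O=[N+]([O-])c1ccc([C@H:9]2[CH2:2][CH:4]=[N:8]2)cc1` has a four-membered ring holding three carbons and one nitrogen. A benzene ring with a nitro group in the para position is attached to C9, which also carries one hydrogen and is bonded to C2 and N8. C2 is a methylene group, bonded to C9 and C4. C4 bears one hydrogen and holds the double bond to N8. N8 carries no substituent and joins C4 to C9. The aryl group therefore stands on a ring carbon next to nitrogen, at one end of the bond that must break.

The reaction as drawn is `O=[N+]([O-])c1ccc([C@H:9]2[CH2:2][CH:4]=[N:8]2)cc1>>O=[N+]([O-])c1ccc(/[CH:9]=[N:8]/[CH:4]=[CH2:2])cc1`. As drawn, from left to right, this step is a four-electron ring opening of a 1-azetine.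

Reading the two sides against each other, C2-C9 breaks. C2-C4 rises to a double bond, and N8-C9 rises to a double bond. C4-N8 drops to a single bond. The ring is gone on the right-hand side, which shows an open chain running from C9 through N8 and C4 to C2. The aryl group stays on C9, now the carbon of an imine unit, and C2 is the methylene end of a vinyl group on N8.

For the path itself, the level is B3LYP-D3(BJ)/def2-SVP in the gas phase and the energies are given in electronic energy, unless something else is named; a barrier is counted from the minimum at the reactant end of the path. The bond orders are of Wiberg's kind, in the IAO basis and the charges are IAO charges. The bond to look at is C2-C9: at 4% of the stretch of the path in which the bonds change the electronic energy at B3LYP-D3(BJ)/def2-SVP in the gas phase is 11.4 kcal/mol above the minimum at the reactant end of the path, with C2-C9 at 1.77 Å (bond order 0.90).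

How high is the barrier of the step? The calculation gives a 26.7 kcal/mol barrier in electronic energy above the minimum at the reactant end of the path at B3LYP-D3(BJ)/def2-SVP in the gas phase. Beside it stands a 30.9 kcal/mol barrier in electronic energy above the minimum at the reactant end of the path at ωB97M-V/def2-TZVP//B3LYP-D3(BJ)/def2-SVP in the gas phase.

Where does the transition state lie? The transition state comes at 41% of the stretch of the path in which the bonds change. Judged by how far the bond changes have come, the transition state is central.

How many stages does the path have? The path has a single stage.

Where on the stretch does C2-C9 reach the midpoint of its change? C2-C9 is half changed at 44% of the stretch of the path in which the bonds change.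

The next point to look at again concerns C2-C9: at 73% of the stretch of the path in which the bonds change the electronic energy at B3LYP-D3(BJ)/def2-SVP in the gas phase is 14.9 kcal/mol above the minimum at the reactant end of the path, with C2-C9 at 2.35 Å (bond order 0.20).

The point at 73% of that stretch is not the path's end: its energy stands 27.3 kcal/mol above the minimum at the product end of the path. The calculation finds a reaction energy in electronic energy between the minima at the two ends of the path at B3LYP-D3(BJ)/def2-SVP in the gas phase that comes to -12.4 kcal/mol.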